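Which bonds have to be made and broken among the labelled atoms of `C[C:1](=[O:6])[N:9](C1CC1)[SiH3:8]>>C/[C:1]([O:6][SiH3:8])=[N:9]\C1CC1`? The step drawn here, read from left to right, is a 1,3-shift of a silyl group from nitrogen to oxygen. You find Si8-O6 as the new bond on the product side, and Si8-N9 is gone. What is the molecule on the left? It is an amide: C1 carries a methyl group, O6 by a double bond and N9 by a single bond, while N9 also carries Si8 and a cyclopropyl group. The cyclopropyl group is a ring of three carbons. And the molecule on the right? It is a silyl imidate, an isomer of the amide, in which C1-O6 drops to a single bond and N9-C1 rises to a double bond. What sits at the reacting atoms there? O6 has two neighbours, C1 and Si8; N9 has two, C1 and a ring carbon; Si8 bears three hydrogens. Electronic energies in the gas phase are used throughout; the geometries come from B3LYP-D3(BJ)/def2-SVP and stay the same at both levels; by reaction energy is meant the difference between the reactant and the product, each at its lowest located minimum. The reaction energy of this step is 4.0 kcal/mol at B3LYP-D3(BJ)/def2-SVP, 3.0 kcal/mol at ωB97M-V/def2-TZVP; that is a shift of -1.0 kcal/mol. Among the 198 steps counted for this class, the median shift is -1.7 kcal/mol and eight of ten fall between -2.9 kcal/mol and -1.3 kcal/mol; among those counted, this step lies over that span. On a further step of the class, the class's rule gives its reaction energy at ωB97M-V/def2-TZVP as the one at B3LYP-D3(BJ)/def2-SVP less 1.7 kcal/mol, allowing 1.2 kcal/mol (how far the span above reaches from its median); such a margin covers the move from one level to the other and says nothing of the error left at the second. For this step the rule yields 4.0 kcal/mol less 1.7 kcal/mol, that is 2.3 kcal/mol; the calculation at ωB97M-V/def2-TZVP has 3.0 kcal/mol; the difference, 0.7 kcal/mol, is inside the margin; a step beyond the span's end nearer the median can still lie inside the margin, which is the span's longer side.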